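`C[C:9](O)=[O:3].N[CH:6]=[CH2:1]`

The ring of four reacting atoms at the saddle point runs C9, O3, C6, C1, in this reaction: `C[C:9](O)=[O:3].N[CH:6]=[CH2:1]>>C[C@:9]1(O)[O:3][C@H:6](N)[CH2:1]1`. What changes in this step is this: a carbon-carbon bond forms, a carbon-oxygen bond forms, a carbon-carbon double bond becomes a single bond and a carbon-oxygen double bond becomes a single bond; the class of this step holds steps that start from two molecules, taken from a public data set and computed anew, that share one pattern of such changes with it. The class takes in which changing bonds share an atom and leaves out all else in a structure; in size the members go up to 10 non-hydrogen atoms.

Note to self, reading the left side: the two partners are acetic acid, `C[C:9](=[O:3])O`, and vinylamine, `[CH2:1]=[CH:6]N`. In acetic acid the reacting carbon is C9, the carboxyl carbon. It carries the methyl group and the hydroxyl group, and its double bond goes to O3, the carbonyl oxygen. In vinylamine the double bond joins C6 and C1. C6 carries the amino group and one hydrogen; C1 is the methylene end with its two hydrogens. Now the pairing across the two molecules: the carboxyl carbon C9 meets the methylene end C1, and the new bond C9-C1 forms. The carbonyl oxygen O3 meets the amine-bearing carbon C6, and the new bond O3-C6 forms in the same step. C6-C1 drops to a single bond, and C9-O3 drops to a single bond. The product `C[C@@:9]1(O)[CH2:1][C@@H:6](N)[O:3]1` is an oxetane: O3 is now the ring oxygen between C9 and C6, and C1 is a methylene bridging those same two carbons. C9 and C6 are both drawn as stereocentres.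

The two barriers told here count from the separated molecules; in this class two molecules meet at the saddle point; all at B3LYP-D3(BJ)/def2-SVP in the gas phase, the geometries and harmonic frequencies too. To the electronic barrier is added the change in zero-point energy, the energy that a molecule's vibrations keep even at absolute zero. A correction of +1.1 kcal/mol leads from this step's barrier of 40.7 kcal/mol in electronic energy to 41.8 kcal/mol with zero-point energy. 181 of this class's steps give a median correction of +1.0 kcal/mol; their middle four fifths span +0.1 kcal/mol to +2.0 kcal/mol; the step told here lies inside that range. A margin of 1.0 kcal/mol around the electronic barrier plus 1.0 kcal/mol took in at least four in five of these steps: keep it for a further step. Checked on this step itself: 41.7 kcal/mol from the rule, 41.8 kcal/mol from the calculation, a distance of 0.1 kcal/mol, inside the margin.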